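`Cl[B:8](Cl)[CH2:2]/[CH:9]=[CH:7]/c1ccco1>>Cl[B:8](Cl)[C@@H:7](c1ccco1)[CH:9]=[CH2:2]`

`C[Si](C)(C)/[CH:7]=[CH:9]/[CH2:2][B:8](Cl)Cl>>C[Si](C)(C)[C@H:7]([CH:9]=[CH2:2])[B:8](Cl)Cl`

As drawn, from left to right, either reaction is a 1,3-borotropic shift of an allylboron compound.

Same frame in both: an allyl chain of three carbons, C2, C9 and C7, and a boron atom, B8, carrying two chlorines. In each reactant B8 is bonded to C2, a methylene carbon, and the double bond joins C9 and C7. The two chlorines stay on B8 from start to end. The drawn change is also the same in both: B8-C7 forms and B8-C2 breaks. C2-C9 rises to a double bond and C9-C7 drops to a single bond.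

The one group that differs is the substituent on C7, and it stays bonded there throughout. In the 2-furyl member it is a five-membered ring of four carbons and one oxygen, attached to C7 through the ring carbon next to the oxygen. In the trimethylsilyl member it is a silicon atom bearing three methyl groups, attached to C7 directly through silicon. So the changed group is on a reacting atom, the one that gains the bond to boron.

Each product has a methylene end at C2, double-bonded to C9. Its C7 is a saturated stereocentre holding one hydrogen, the changed group, B8 and C9.

The numbers compared are electronic energies in the gas phase; a gap is called only where it is larger than 1.0 kcal/mol; a barrier means, for both members, the height above the reactant at its lowest located minimum; the geometries come from B3LYP-D3(BJ)/def2-SVP for both levels.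

The 2-furyl member's barrier stands at 29.8 kcal/mol and the trimethylsilyl member's at 24.7 kcal/mol at B3LYP/def2-SVP; the trimethylsilyl member's is the lower by 5.1 kcal/mol.

The barriers at B3LYP-D3(BJ)/def2-SVP are 27.8 kcal/mol for the 2-furyl member and 21.2 kcal/mol for the trimethylsilyl member, a gap of 6.6 kcal/mol with the trimethylsilyl member as the lower.

The barriers move by -2.0 kcal/mol for the 2-furyl member and by -3.5 kcal/mol for the trimethylsilyl member between B3LYP/def2-SVP and B3LYP-D3(BJ)/def2-SVP; the gap between the two, counted as the trimethylsilyl member's barrier less the 2-furyl member's, changes from -5.1 kcal/mol to -6.6 kcal/mol, by 1.5 kcal/mol.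

With 90 pairs of 91 reactions of this class counted, a gap moves by 0.8 kcal/mol in the median where a barrier moves by 2.5 kcal/mol (sizes alone), and by 1.1 kcal/mol or less in eight pairs of ten; of the 57 pairs whose gap is called at B3LYP/def2-SVP, the order at B3LYP-D3(BJ)/def2-SVP is the same in 52, the reverse in none and too close to call in 5; the count takes in this pair too.

Where a further pair of the class comes in, what the gap is at B3LYP/def2-SVP serves as the estimate at B3LYP-D3(BJ)/def2-SVP, and eight of ten stay within 1.1 kcal/mol of that; a single barrier is another matter: its median move, 2.5 kcal/mol, is at least twice the gap's, 0.8 kcal/mol; the 1.1 kcal/mol comes from the spread of the gaps' moves and says nothing of the error of either level.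

Worked on this pair: a move of 1.5 kcal/mol, beyond the allowance of 1.1 kcal/mol; and the order stands: the lower barrier is the trimethylsilyl member's at B3LYP/def2-SVP and at B3LYP-D3(BJ)/def2-SVP.

How often such an estimate holds was counted on some computed cases of the class; for further cases it may hold less often.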